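`O=c1o[cH:5][cH:6][cH:1][c:2]1C(F)(F)F.FC(F)(F)[C:8]#[CH:9]>>O=C1O[C@@H:5]2[CH:6]=[CH:1][C@@:2]1(C(F)(F)F)[C:8](C(F)(F)F)=[CH:9]2`

`O=c1o[cH:5][cH:6][cH:1][c:2]1C(F)(F)F.c1coc([C:8]#[CH:9])c1>>O=C1O[C@H:5]2[CH:6]=[CH:1][C@:2]1(C(F)(F)F)[C:8](c1ccco1)=[CH:9]2`

Read from left to right, both reactions drawn here are of one class: each is a Diels-Alder reaction of a 2-pyrone with an alkyne.

The pyrone is the same in the trifluoromethyl member and the 2-furyl member: `O=c1o[cH:5][cH:6][cH:1][c:2]1C(F)(F)F`. It is a six-membered ring that holds one oxygen atom and a lactone carbonyl. Its trifluoromethyl group sits on C2, the ring carbon beside the carbonyl carbon. C5 is bonded to the ring oxygen, and C6 and C1 link C5 to C2. The partner in each reaction is a terminal alkyne, with a hydrogen on its end carbon, C9, and a substituent on its inner carbon, C8.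

The bond changes as drawn are shared by both members. C2-C8 and C5-C9 form, and no bond breaks. C2-C1 and C6-C5 drop to single bonds, C1-C6 rises to a double bond, and C8-C9, a triple bond in the alkyne, is a double bond in the product.

The one group that changes is the substituent on C8. The trifluoromethyl member carries a trifluoromethyl group there, in `[CH:9]#[C:8]C(F)(F)F`, and the 2-furyl member carries a 2-furyl group, in `[CH:9]#[C:8]c1ccco1`. In both members this group stands directly on a reacting atom: C8 gains the bond to C2.

The products are bridged bicyclic lactones: `O=C1O[C@@H:5]2[CH:6]=[CH:1][C@@:2]1(C(F)(F)F)[C:8](C(F)(F)F)=[CH:9]2` for the trifluoromethyl member and `O=C1O[C@H:5]2[CH:6]=[CH:1][C@:2]1(C(F)(F)F)[C:8](c1ccco1)=[CH:9]2` for the 2-furyl member. C2 and C5 are the bridgeheads, linked by three two-atom bridges: the lactone carbonyl carbon and oxygen, C1 and C6, and C8 and C9.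

For either member a barrier is the height above the separated molecules; both levels are asked on one set of geometries, optimised at B3LYP-D3(BJ)/def2-SVP; at 1.0 kcal/mol or less a gap counts as too close to call; all barriers here are electronic energies in the gas phase.

The barriers at B3LYP-D3(BJ)/def2-SVP are 19.2 kcal/mol for the trifluoromethyl member and 12.9 kcal/mol for the 2-furyl member; the 2-furyl member's is the lower by 6.3 kcal/mol.

The trifluoromethyl member's barrier stands at 24.4 kcal/mol and the 2-furyl member's at 22.8 kcal/mol at ωB97M-V/def2-TZVP; the gap is 1.6 kcal/mol, and the lower barrier is the 2-furyl member's.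

Set against B3LYP-D3(BJ)/def2-SVP, ωB97M-V/def2-TZVP moves the trifluoromethyl member's barrier by +5.2 kcal/mol and the 2-furyl member's by +9.9 kcal/mol; taken as the 2-furyl member's barrier less the trifluoromethyl member's, the gap is -6.3 kcal/mol at B3LYP-D3(BJ)/def2-SVP and -1.6 kcal/mol at ωB97M-V/def2-TZVP, a move of 4.7 kcal/mol.

Over 533 counted pairs, made of 315 reactions of this class, the median size of a barrier's move is 4.6 kcal/mol, that of a gap's move 0.6 kcal/mol; 1.4 kcal/mol or less holds for eight of ten gaps; 344 of the pairs have a gap that is called at B3LYP-D3(BJ)/def2-SVP: at ωB97M-V/def2-TZVP the order is kept in 251 of these, turned round in 14 and too close to call in 79; this pair is one of those counted.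

Turning to a further pair of the class, carry the gap over from B3LYP-D3(BJ)/def2-SVP to ωB97M-V/def2-TZVP unchanged and allow 1.4 kcal/mol, which covers eight cases of ten; the barriers themselves move at least twice as far: 4.6 kcal/mol in the median against 0.6 kcal/mol; these numbers are on the change of level alone, not on how true either level is.

This pair's own move of the gap, 4.7 kcal/mol, lies beyond the 1.4 kcal/mol of eight in ten; and the order stands: the lower barrier is the 2-furyl member's at B3LYP-D3(BJ)/def2-SVP and at ωB97M-V/def2-TZVP.

How often such an estimate holds was counted on some computed cases of the class; for further cases it may hold less often.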